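A: Start from the drawing: `O[C@H]1[C@@H](O[C@H](CSC)[C@H]1O)n1c2ncnc(c2cc1)/[NH+:3]=[C:7](\C)c1ccc(cc1)F.[nH:4]1cc[cH:2][c:5]1C.c1cc(OP(Oc2ccccc2)([O-])=O)ccc1>>C[C:5]1=[NH+:4]C=C[C@H:2]1[C@:7]([NH:3]c1ncnc2n([C@@H]3O[C@@H]([C@H]([C@H]3O)O)CSC)ccc21)(c1ccc(cc1)F)C.c1(ccccc1)OP(=O)(Oc1ccccc1)[O-]`. The forecaster reasoned that C7 of the protonated ketimine would be the electrophile and that the neutral pyrrole would attack through C2.

B: What class of step is that?

A: The change drawn is an addition of an indole or pyrrole to an iminium ion, with a phosphate beside both.

B: What did the forecaster weigh for the height of the climb?

A: The forecaster expected several things to raise the barrier. It reasoned that C7 would become a fully substituted carbon carrying methyl, aryl and amino groups. It thought that conjugation with the fluorophenyl ring and donation from the heteroaryl group on N3 would temper the electrophilicity of C7, but it was mistaken about the heteroaryl group, which is bound through an electron-poor pyrimidine carbon and is an acceptor. It assumed that the tightly bound phosphate would reduce the cationic character of the iminium.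

B: And on the pyrrole side?

A: The forecaster judged that C2, as a beta position, should be less nucleophilic than an alpha position. It expected the lost aromatic character and the separation of charge from the anion to cost significantly.

B: Was anything expected to pull the other way?

A: The forecaster thought that the phosphate could stabilise the charge on the pyrrole-derived ring through the hydrogen on N4. It also thought that a preorganised ion pair would pay a small electronic penalty in approaching.

B: And the forming bond?

A: The forecaster argued that strongly polarised partners should favour bond formation at a long separation.

B: Which calculation answers all this?

A: The zero is the minimum at the start of the path, in gas-phase electronic energy, where nothing else is named; in that minimum the molecules form one complex. Both energies and geometries stem from the neural network potential OrbMol v2.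

B: How large is the barrier?

A: The step comes out with a 21.1 kcal/mol barrier. The blind forecast of 15.0 kcal/mol for the barrier lies 6.1 kcal/mol under the calculated value. The path started from a single initial conformer.

B: And the energy between reactants and product?

A: Next comes a reaction energy of 13.3 kcal/mol, from the first minimum to the last, the products lying together as an ion pair.

B: Now the bonds that change.

A: The bond orders are Wiberg values, taken from GFN2-xTB. The new bond shows a C7-C2 bond order of 0.37 at the saddle point, beside an N3-C7 bond order of 1.27. In the pyrrole ring the saddle point has a C2-C5 bond order of 1.25 and a C5-N4 bond order of 1.41.

B: What about the C7-C2 distance itself?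

A: The product has a C7-C2 distance of 1.59 Å at the product end, and the saddle point has a C7-C2 length of 2.11 Å at the transition state. The guess of 2.10 Å for C7-C2 is 0.01 Å shorter than the calculated value. The potential approximates ωB97M-V/def2-TZVPD. A shift fitted to DFT on related steps raised the energy of the saddle point by four tenths of a kcal/mol.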